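Structures first: `COC(=O)[CH:4]=[N+:1]=[N-:6].c1coc([C:3]#[CH:7])n1>>COC(=O)[C@H:4]1[N:1]=[N:6][C:3](c2ncco2)=[CH:7]1`. C4 carries the ester group and one hydrogen. It is joined to N1, and N6 is the end of the diazo chain. C3 carries the oxazole ring through the ring carbon between oxygen and nitrogen. C7 is the alkyne end and holds one hydrogen. N1 and N6 carry no group at all.

The step drawn here, read from left to right, is a 1,3-dipolar cycloaddition of a diazo compound to an alkyne.

I read the changes off the drawing. C4-C7 forms. N6-C3 forms. That makes two new bonds, and a ring of five atoms closes: C4, N1, N6, C3, C7. C4-N1 drops to a single bond. C7-C3 starts as a triple bond and ends as a double bond in the ring.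

Now my questions. How high is the barrier of this one saddle point? Which number do I mean when I say barrier? How far does that number move when I change the kind of energy, and how far when I change the level?

I fix my terms. Energies are given in electronic energy at ωB97M-V/def2-TZVP//B3LYP-D3(BJ)/def2-SVP in the gas phase, unless something else is named, and a barrier is counted from the separated molecules. On that footing the calculation gives a barrier of 17.4 kcal/mol in electronic energy above the separated molecules at ωB97M-V/def2-TZVP//B3LYP-D3(BJ)/def2-SVP in the gas phase.

I go through the kinds of energy one at a time. Zero-point energy comes next, and with it I have a barrier of 18.1 kcal/mol in electronic energy with zero-point energy above the separated molecules at ωB97M-V/def2-TZVP//B3LYP-D3(BJ)/def2-SVP in the gas phase. Enthalpy is my next stop, with a barrier of 17.8 kcal/mol in enthalpy above the separated molecules at ωB97M-V/def2-TZVP//B3LYP-D3(BJ)/def2-SVP in the gas phase. Then free energy, with harmonic modes: the computed value is a barrier of 29.5 kcal/mol in free energy (harmonic, 1 atm) above the separated molecules at ωB97M-V/def2-TZVP//B3LYP-D3(BJ)/def2-SVP in the gas phase.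

Grimme's treatment gives each vibration an entropy between that of a harmonic oscillator and that of a free rotor, the softer the vibration the closer to the rotor, while zero-point energy and enthalpy stay harmonic. That treatment yields a barrier of 31.1 kcal/mol in free energy (low modes after Grimme, 1 atm) above the separated molecules at ωB97M-V/def2-TZVP//B3LYP-D3(BJ)/def2-SVP in the gas phase.

The standard state is my final switch. With harmonic modes I now have a barrier of 27.6 kcal/mol in free energy (harmonic, 1 M) above the separated molecules at ωB97M-V/def2-TZVP//B3LYP-D3(BJ)/def2-SVP in the gas phase. With the low modes after Grimme, the same standard state brings a barrier of 29.2 kcal/mol in free energy (low modes after Grimme, 1 M) above the separated molecules at ωB97M-V/def2-TZVP//B3LYP-D3(BJ)/def2-SVP in the gas phase.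

I leave the kind of energy and keep the geometries. I change only the level. The barrier in electronic energy above the separated molecules in the gas phase, always with the saddle point and the minima on both sides as optimised at B3LYP-D3(BJ)/def2-SVP, comes to 13.9 kcal/mol at B3LYP-D3(BJ)/def2-SVP, 16.3 kcal/mol at B3LYP-D3(BJ)/def2-TZVP, 19.7 kcal/mol at ωB97X-D/def2-TZVP and 17.4 kcal/mol at ωB97M-V/def2-TZVP. I set two of these against the level of the geometry. Set against B3LYP-D3(BJ)/def2-SVP, B3LYP-D3(BJ)/def2-TZVP//B3LYP-D3(BJ)/def2-SVP raises the barrier, counted from the separated molecules, by 2.4 kcal/mol, both in electronic energy in the gas phase. Likewise, set against B3LYP-D3(BJ)/def2-SVP, ωB97X-D/def2-TZVP//B3LYP-D3(BJ)/def2-SVP raises the barrier, counted from the separated molecules, by 5.8 kcal/mol, both in electronic energy in the gas phase.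

Where does the step lead? The geometry's level has a reaction energy of -39.3 kcal/mol in electronic energy between the minima at the two ends of the path at B3LYP-D3(BJ)/def2-SVP in the gas phase. My reference level has a reaction energy of -44.2 kcal/mol in electronic energy between the minima at the two ends of the path at ωB97M-V/def2-TZVP//B3LYP-D3(BJ)/def2-SVP in the gas phase.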